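Good morning, everyone. Start with me at the reactant end of the path, where you have two separate molecules on the board: `COC(=O)C[N+:7](=[CH2:3])[O-:2]` and `CC(=O)O[CH:6]=[CH2:9]`. Written as one reaction, the step is `COC(=O)C[N+:7](=[CH2:3])[O-:2].CC(=O)O[CH:6]=[CH2:9]>>COC(=O)C[N:7]1[CH2:3][C@@H:6](OC(C)=O)[CH2:9][O:2]1`. The step drawn here, read from left to right, is a 1,3-dipolar cycloaddition of a nitrone to an alkene.

Take the first molecule and find N7. This atom carries the positive formal charge. It is double-bonded to C3 and single-bonded to O2, and O2 carries the negative formal charge. N7 also bears a short side chain that ends in the methyl ester group. Now take the second molecule. C6 holds the acetoxy group and is double-bonded to C9, a methylene end.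

Compare the two sides of the drawing and you can list the changes yourself. Two bonds form, C3-C6 and O2-C9. C3-N7 drops to a single bond, and C6-C9 drops to a single bond as well. Keep N7-O2 in view too, a bond drawn single on both sides. C3 stays bonded to N7, and C9 is now bonded to O2, so a ring closes. Walk around it with your finger: N7, C3, C6, C9, O2 and back to N7. That is a five-membered ring, with the acetoxy group on C6 and the ester side chain on N7.

The path you are about to follow runs through the exo transition state, with the acetoxy group as the reference group and the reacting atoms forming a ring of five atoms. You need two conventions for what comes next. Energies are given in electronic energy at B3LYP-D3(BJ)/def2-SVP in the gas phase and a barrier is counted from the complex of the two partners, unless something else is named. Also, by bond order is meant the Wiberg bond order in the IAO basis, by charge the IAO charge. One more plain statement: the path has a single stage.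

Where does the transition state lie? The transition state is reached at 49% of the stretch of the path in which the bonds change.

And how far has the bond making come there? The two forming bonds have made 40% of their change in bond order at the transition state, on average: by that measure (under 40% early, over 60% late) it is central; where it lies on the way, in per cent of the stretch, is another measure.

Now turn to the atoms of the two forming bonds, C3 with C6 and O2 with C9. 50% of the way along the stretch of the path in which the bonds change, the electronic energy at B3LYP-D3(BJ)/def2-SVP in the gas phase lies 14.7 kcal/mol above the complex of the two partners; C3-C6 measures 2.15 Å (bond order 0.42), O2-C9 measures 2.07 Å (0.40).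

How high is the climb? It comes out as a 14.7 kcal/mol barrier at B3LYP-D3(BJ)/def2-SVP in the gas phase, in electronic energy, above the complex of the two partners. Right beside it stands a 17.8 kcal/mol barrier at ωB97M-V/def2-TZVP//B3LYP-D3(BJ)/def2-SVP in the gas phase, in electronic energy, above the complex of the two partners.

Go on now towards the product side, and stay with C3-C6 and O2-C9. 97% of the way along the stretch of the path in which the bonds change, the electronic energy at B3LYP-D3(BJ)/def2-SVP in the gas phase lies 15.4 kcal/mol below the complex of the two partners; C3-C6 measures 1.63 Å (bond order 0.92), O2-C9 measures 1.61 Å (0.87). The path goes on beyond the point at 97% of that stretch: the energy there is still 8.8 kcal/mol above the minimum at the product end of the path. For the whole step, the calculation gives a reaction energy of -24.2 kcal/mol at B3LYP-D3(BJ)/def2-SVP in the gas phase, in electronic energy, between the minima at the two ends of the path.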